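The bonds to be made and broken carry their atom labels in `C[NH:5]N.C[CH2:8][C:3](=O)O>>C[CH3:8].C[N:5](N)[C:3](=O)O`. The steps of one class all share one pattern of changing bonds between the same elements; in this step a carbon-hydrogen bond forms, a carbon-nitrogen bond forms, a carbon-carbon bond breaks and a hydrogen-nitrogen bond breaks; the members are steps that start from two molecules, taken from a public data set and computed anew. Membership goes by the changing bonds and by which of them share an atom, not by what else the molecules bear; the largest member has 10 non-hydrogen atoms. C8-H5 forms and C3-N5 forms; N5-H5 breaks and C8-C3 breaks. One molecule is methylhydrazine, `C[NH:5]N`, with two nitrogens joined by a single bond. N5 is the nitrogen that bears the methyl group, and its other two substituents are the amino group, built on the other nitrogen, and H5, its only hydrogen. The other molecule is propanoic acid, `C[CH2:8][C:3](=O)O`. Its carboxyl carbon C3 has a doubly bonded oxygen and a hydroxyl group and is joined to C8, a methylene carbon that bears a methyl group and two hydrogens. At the saddle point the reacting atoms C3, C8, H5 and N5 form a ring of four atoms. The new C8-H5 bond gives ethane, `C[CH3:8]`, in which C8 bears three hydrogens and a methyl group. The new C3-N5 bond gives `C[N:5](N)[C:3](=O)O`, in which N5 bears the methyl group, the amino group and a carboxyl group with C3 as its carbon, and carries no hydrogen. B3LYP-D3(BJ)/def2-SVP, gas phase, for energies, geometries and harmonic frequencies alike; in this class two molecules meet at the saddle point, and both barriers count from the separated molecules. The zero-point energy is the vibrational energy left at absolute zero; the saddle point's share less the starting point's is added to the electronic barrier. In electronic energy the barrier is 65.5 kcal/mol, with zero-point energy 62.9 kcal/mol: this step's correction comes to -2.6 kcal/mol. Among 88 steps of this class the correction runs from -2.9 kcal/mol to -0.5 kcal/mol in four cases of five, with -1.9 kcal/mol as its median; the step told here lies inside that range. An estimate for a further step of the class: its electronic barrier with 1.9 kcal/mol taken off, give or take 1.4 kcal/mol; at least four counted steps in five bear that out. On this step the rule predicts 63.6 kcal/mol, the calculation finds 62.9 kcal/mol, 0.7 kcal/mol away, inside the margin. B3LYP-D3(BJ)/def2-SVP puts this step's electronic barrier too low: on the same geometries ωB97M-V/def2-TZVP gives 72.8 kcal/mol.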